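`[CH2:2]=[N+:9]=[N-:7].CC[C:5]#[C:6]C(=O)OC`

C2-C6 and N7-C5 are the two bonds that have to be made in `[CH2:2]=[N+:9]=[N-:7].CC[C:5]#[C:6]C(=O)OC>>CC[C:5]1=[C:6](C(=O)OC)[CH2:2][N:9]=[N:7]1`. The step drawn here, read from left to right, is a 1,3-dipolar cycloaddition of a diazo compound to an alkyne. On the left stands diazomethane, `[CH2:2]=[N+:9]=[N-:7]`, a chain of three heavy atoms: C2, which carries two hydrogens, then N9 with the formal positive charge, then N7, the end nitrogen, with the formal negative charge. C2 is double-bonded to N9, and N9 to N7. Its partner, `CC[C:5]#[C:6]C(=O)OC`, is an alkyne with C5 and C6 as the two carbons of the triple bond. C5 bears an ethyl group, and C6 bears the methyl ester group through its carbonyl carbon. On the right stands one molecule, `CC[C:5]1=[C:6](C(=O)OC)[CH2:2][N:9]=[N:7]1`, a five-membered ring of C2, C6, C5, N7 and N9 with no formal charges. The new bond C2-C6 ties the methylene carbon to the ester-bearing carbon, and the new bond N7-C5 ties the end nitrogen to the ethyl-bearing carbon. No bond breaks outright. C2-N9 drops to a single bond, and C6-C5 is a double bond in the ring. Each reaction energy is taken between the separate, relaxed molecules of the two sides; one set of geometries, optimised at B3LYP-D3(BJ)/def2-SVP, serves both levels; the energies are electronic, in the gas phase. At B3LYP/def2-SVP this step's reaction energy is -53.1 kcal/mol; at B3LYP-D3(BJ)/def2-SVP it is -59.7 kcal/mol: a shift of -6.6 kcal/mol. For this class (479 counted steps), the median shift is -7.3 kcal/mol and eight of ten fall between -9.5 kcal/mol and -5.5 kcal/mol; this step, one of those counted, lies inside that span. For a further step in this class, take 7.3 kcal/mol off the value at B3LYP/def2-SVP, and the result estimates that step's reaction energy at B3LYP-D3(BJ)/def2-SVP, allowing 2.2 kcal/mol, as far as that span reaches from the median; such a margin covers the move from one level to the other and says nothing of the error left at the second. On this step: -53.1 kcal/mol less 7.3 kcal/mol gives -60.4 kcal/mol; the calculation at B3LYP-D3(BJ)/def2-SVP has -59.7 kcal/mol, a gap of 0.7 kcal/mol, inside the margin.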